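Start from what is drawn. The diene `[CH2:2]=[CH:7]/[CH:4]=[CH:9]/C(F)(F)F` carries a trifluoromethyl group on C9 and ends in a plain methylene at C2. The dienophile `[CH2:6]=[CH:1]C=O` has its aldehyde group on C1 and a methylene at C6. C2-C6 forms and C9-C1 forms. In the product `O=C[C@H]1CCC=C[C@@H]1C(F)(F)F` the two substituents therefore stand on neighbouring ring carbons. The transition state is the exo one, with the aldehyde C=O s-cis to the C1-C6 double bond and the reacting atoms in a ring of six.

The forecaster reasoned that both partners are electron-poor, so that the usual donor-acceptor help at the transition state would be weakened. It expected the exo, s-cis arrangement and the closeness of the two substituents to cost something on top. For the reaction energy the forecaster argued that trading two pi bonds for two sigma bonds in a six-membered ring should release a lot of energy, and it thought that the substituents would trim this only slightly.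

Convention for these notes: energies are given in electronic energy at ωB97M-V/def2-TZVP//B3LYP-D3(BJ)/def2-SVP in the gas phase, unless something else is named, and a barrier is counted from the separated molecules. For this saddle point the calculation finds an 18.0 kcal/mol barrier in electronic energy above the separated molecules at ωB97M-V/def2-TZVP//B3LYP-D3(BJ)/def2-SVP in the gas phase. On the barrier, the blind forecast of 23.5 kcal/mol for the barrier in electronic energy above the separated molecules at ωB97M-V/def2-TZVP//B3LYP-D3(BJ)/def2-SVP in the gas phase lies 5.5 kcal/mol over the calculated value. The product side comes out with a -46.7 kcal/mol reaction energy in electronic energy between the separate, relaxed molecules of the two sides at ωB97M-V/def2-TZVP//B3LYP-D3(BJ)/def2-SVP in the gas phase. The blind forecast of -36.0 kcal/mol for the reaction energy in electronic energy between the separate, relaxed molecules of the two sides at ωB97M-V/def2-TZVP//B3LYP-D3(BJ)/def2-SVP in the gas phase lies 10.7 kcal/mol over the calculated value.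

Now the kinds of energy, one at a time. With the vibrational ground level included, going from electronic energy to electronic energy with zero-point energy at B3LYP-D3(BJ)/def2-SVP in the gas phase raises the barrier, counted from the separated molecules, by 2.2 kcal/mol. The enthalpy version is a 19.2 kcal/mol barrier in enthalpy above the separated molecules at ωB97M-V/def2-TZVP//B3LYP-D3(BJ)/def2-SVP in the gas phase. The plain harmonic free energy gives a 32.9 kcal/mol barrier in free energy (harmonic, 1 atm) above the separated molecules at ωB97M-V/def2-TZVP//B3LYP-D3(BJ)/def2-SVP in the gas phase. Reminder on the low modes after Grimme: each vibration's entropy is placed between that of a harmonic oscillator and that of a free rotor, the softer the vibration the closer to the rotor, while zero-point energy and enthalpy stay harmonic. With that treatment I get a 33.7 kcal/mol barrier in free energy (low modes after Grimme, 1 atm) above the separated molecules at ωB97M-V/def2-TZVP//B3LYP-D3(BJ)/def2-SVP in the gas phase. Changing the standard state as well leaves a 31.8 kcal/mol barrier in free energy (low modes after Grimme, 1 M) above the separated molecules at ωB97M-V/def2-TZVP//B3LYP-D3(BJ)/def2-SVP in the gas phase.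

Last point, the starting point of the count. The two partners can also be taken as a complex, and from there the same saddle point has a 19.1 kcal/mol barrier in electronic energy above the complex of the two partners at ωB97M-V/def2-TZVP//B3LYP-D3(BJ)/def2-SVP in the gas phase.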